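Look first at what sits around the reacting atoms in `CC[C:1]1=[CH:7][CH2:9]S[CH2:6]1>>CC[c:1]1[cH:7][cH:9]s[cH:6]1.[H][H]`. C9 carries H9 and C6 carries H6, and the sulfur atom stands between these two carbons. C7 is the ring neighbour of C9. C1 is the ring neighbour of C6, carries the ethyl group and is joined to C7 by the drawn double bond. What must change? H9-C9 and C6-H6 break, and H9-H6 forms. C7-C1 drops to a single bond, while C9-C7 and C1-C6 rise to double bonds.

As drawn, from left to right, this step is a loss of dihydrogen from a five-membered ring (a 1,4-elimination across the ring).

What would you expect from these structures alone? The forecaster reasoned that two strong carbon-hydrogen bonds must be largely broken before the hydrogen-hydrogen bond and the aromatic gain are realised. It reasoned that a sulfur ring would recover less of that gain at the transition state. For the energy of the whole step, the forecaster reasoned that two carbon-hydrogen bonds are traded for one hydrogen-hydrogen bond and one carbon-carbon pi bond. It judged the aromatic gain of a sulfur ring to be moderate. The step should therefore come out uphill on a pure electronic scale.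

How high is the saddle point, then? The level is ωB97M-V/def2-TZVP//B3LYP-D3(BJ)/def2-SVP in the gas phase and the energies are given in electronic energy, unless something else is named; a barrier is counted from the reactant at its lowest located minimum. The calculation gives a 63.9 kcal/mol barrier in electronic energy above the reactant at its lowest located minimum at ωB97M-V/def2-TZVP//B3LYP-D3(BJ)/def2-SVP in the gas phase. The blind forecast of 51.0 kcal/mol for the barrier in electronic energy above the reactant at its lowest located minimum at ωB97M-V/def2-TZVP//B3LYP-D3(BJ)/def2-SVP in the gas phase lies 12.9 kcal/mol under the calculated value.

Now keep the saddle point and change what you count. Counting zero-point energy, you arrive at a 59.2 kcal/mol barrier in electronic energy with zero-point energy above the reactant at its lowest located minimum at ωB97M-V/def2-TZVP//B3LYP-D3(BJ)/def2-SVP in the gas phase. Enthalpy gives a 58.7 kcal/mol barrier in enthalpy above the reactant at its lowest located minimum at ωB97M-V/def2-TZVP//B3LYP-D3(BJ)/def2-SVP in the gas phase. For free energy you find a 59.6 kcal/mol barrier in free energy (harmonic, 1 atm) above the reactant at its lowest located minimum at ωB97M-V/def2-TZVP//B3LYP-D3(BJ)/def2-SVP in the gas phase.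

What about the soft vibrations? The treatment of low modes after Grimme gives each vibration an entropy between that of a harmonic oscillator and that of a free rotor, closer to the rotor the softer the vibration, while zero-point energy and enthalpy stay harmonic. That treatment yields a 59.6 kcal/mol barrier in free energy (low modes after Grimme, 1 atm) above the reactant at its lowest located minimum at ωB97M-V/def2-TZVP//B3LYP-D3(BJ)/def2-SVP in the gas phase. Turn to the other standard state and you read a 59.6 kcal/mol barrier in free energy (harmonic, 1 M) above the reactant at its lowest located minimum at ωB97M-V/def2-TZVP//B3LYP-D3(BJ)/def2-SVP in the gas phase. With both changes you have a 59.6 kcal/mol barrier in free energy (low modes after Grimme, 1 M) above the reactant at its lowest located minimum at ωB97M-V/def2-TZVP//B3LYP-D3(BJ)/def2-SVP in the gas phase.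

Next comes the level of theory. With the saddle point and the minima on both sides kept as optimised at B3LYP-D3(BJ)/def2-SVP, the barrier in electronic energy above the reactant at its lowest located minimum in the gas phase comes to 60.9 kcal/mol at B3LYP-D3(BJ)/def2-SVP, 66.2 kcal/mol at ωB97X-D/def2-SVP, 65.7 kcal/mol at ωB97X-D/def2-TZVP and 63.9 kcal/mol at ωB97M-V/def2-TZVP. Read as shifts, going from B3LYP-D3(BJ)/def2-SVP to ωB97X-D/def2-SVP//B3LYP-D3(BJ)/def2-SVP, in electronic energy in the gas phase, raises the barrier, counted from the reactant at its lowest located minimum, by 5.3 kcal/mol, and going from B3LYP-D3(BJ)/def2-SVP to ωB97X-D/def2-TZVP//B3LYP-D3(BJ)/def2-SVP, in electronic energy in the gas phase, raises the barrier, counted from the reactant at its lowest located minimum, by 4.8 kcal/mol.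

And a solvent around the molecule? Going from the gas phase to a conductor-like polarizable continuum model of acetonitrile at B3LYP-D3(BJ)/def2-SVP, in electronic energy, moves the barrier, counted from the reactant at its lowest located minimum, by 0.3 kcal/mol, which counts as about the same, and going from the gas phase to the SMD (solvation model based on density) continuum model of acetonitrile at B3LYP-D3(BJ)/def2-SVP, in electronic energy, moves the barrier, counted from the reactant at its lowest located minimum, by 0.7 kcal/mol, which counts as about the same. For the other solvent, going from the gas phase to a conductor-like polarizable continuum model of toluene at B3LYP-D3(BJ)/def2-SVP, in electronic energy, moves the barrier, counted from the reactant at its lowest located minimum, by 0.1 kcal/mol, which counts as about the same, and going from the gas phase to the SMD (solvation model based on density) continuum model of toluene at B3LYP-D3(BJ)/def2-SVP, in electronic energy, moves the barrier, counted from the reactant at its lowest located minimum, by 0.8 kcal/mol, which counts as about the same.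

Where does the step lead? The path ends with a reaction energy in electronic energy between the minima at the two ends of the path at B3LYP-D3(BJ)/def2-SVP in the gas phase that comes to 14.8 kcal/mol. You also have a reaction energy in electronic energy between the minima at the two ends of the path at ωB97M-V/def2-TZVP//B3LYP-D3(BJ)/def2-SVP in the gas phase that comes to 15.0 kcal/mol. The calculation adds a reaction energy in electronic energy between the separate, relaxed molecules of the two sides at ωB97M-V/def2-TZVP//B3LYP-D3(BJ)/def2-SVP in the gas phase that comes to 16.7 kcal/mol. The blind forecast of 13.0 kcal/mol for the reaction energy in electronic energy between the separate, relaxed molecules of the two sides at ωB97M-V/def2-TZVP//B3LYP-D3(BJ)/def2-SVP in the gas phase lies 3.7 kcal/mol under the calculated value.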